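What do the drawn structures show? In `c1ccc([N+:5](=[CH2:7])[O-:4])cc1` the terminal methylene carbon C7 carries only hydrogens, N5 carries the phenyl ring and a formal positive charge, and O4 carries the formal negative charge. In `CC/[CH:2]=[CH:9]/C=O` the double bond C9-C2 has the aldehyde group on C9 and the ethyl group on C2.

Which bonds must change to reach `CC[C@@H:2]1[O:4][N:5](c2ccccc2)[CH2:7][C@H:9]1C=O`? C7-C9 forms and O4-C2 forms. C7-N5 drops to a single bond, and C9-C2 drops to a single bond. The product holds a ring of five atoms. The saddle point that was located is the endo one, with the aldehyde's carbonyl group s-cis to the reacting double bond C9-C2.

How high would one put the climb from the structures alone? The forecaster reasoned that the aldehyde group on the alkene and the unsubstituted carbon end of the nitrone should keep the barrier below that of a plain alkene. It reasoned that the enal's loss of conjugation and the nearby phenyl ring would keep it from being among the smallest of its kind. For the reaction energy the forecaster expected a strong release, since two double bonds would be traded for two single bonds in an unstrained ring, and it thought that the lost conjugation of both partners would temper this.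

A convention is needed at this point: the level is ωB97M-V/def2-TZVP//B3LYP-D3(BJ)/def2-SVP in the gas phase and the energies are given in electronic energy, unless something else is named; a barrier is counted from the separated molecules.

How high is the saddle point on that footing? The calculation gives a barrier of 4.8 kcal/mol in electronic energy above the separated molecules at ωB97M-V/def2-TZVP//B3LYP-D3(BJ)/def2-SVP in the gas phase. The blind forecast of 16.0 kcal/mol for the barrier in electronic energy above the separated molecules at ωB97M-V/def2-TZVP//B3LYP-D3(BJ)/def2-SVP in the gas phase was 11.2 kcal/mol too high.

Where does the product lie? The two sides are joined by a reaction energy in electronic energy between the separate, relaxed molecules of the two sides at ωB97M-V/def2-TZVP//B3LYP-D3(BJ)/def2-SVP in the gas phase that comes to -36.4 kcal/mol. On this second quantity, the blind forecast of -30.0 kcal/mol for the reaction energy in electronic energy between the separate, relaxed molecules of the two sides at ωB97M-V/def2-TZVP//B3LYP-D3(BJ)/def2-SVP in the gas phase was 6.4 kcal/mol too high.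

What if the count starts from the complex that the two molecules form? The same saddle point then stands for a barrier of 9.4 kcal/mol in electronic energy above the complex of the two partners at ωB97M-V/def2-TZVP//B3LYP-D3(BJ)/def2-SVP in the gas phase. At the level of the geometries, counted from the complex of the two partners the barrier in electronic energy at B3LYP-D3(BJ)/def2-SVP in the gas phase is 8.1 kcal/mol higher than counted from the separated molecules. Keep basis-set superposition in mind: with a double-zeta basis, partners that sit close use each other's basis functions, so the complex and the saddle point both come out a few kcal/mol too low relative to the separated molecules.

What do other levels make of the same geometries? Side by side, keeping the structures of the saddle point and of the minima on both sides as B3LYP-D3(BJ)/def2-SVP gave them, the barrier in electronic energy above the separated molecules in the gas phase is -1.1 kcal/mol at B3LYP-D3(BJ)/def2-SVP, 5.8 kcal/mol at M06-2X/def2-TZVP, 1.9 kcal/mol at ωB97X-D/def2-SVP, 7.7 kcal/mol at ωB97X-D/def2-TZVP and 4.8 kcal/mol at ωB97M-V/def2-TZVP.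

What does a surrounding medium do? For the one solvent, going from the gas phase to the SMD (solvation model based on density) continuum model of toluene at B3LYP-D3(BJ)/def2-SVP, in electronic energy, raises the barrier, counted from the separated molecules, by 2.3 kcal/mol. For the other, going from the gas phase to the SMD (solvation model based on density) continuum model of acetonitrile at B3LYP-D3(BJ)/def2-SVP, in electronic energy, raises the barrier, counted from the separated molecules, by 2.5 kcal/mol.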